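Question: for the addition of an azide to a terminal alkyne, `N#CC[N:2]=[N+:3]=[N-:4].C1CC1[C:5]#[CH:6]>>N#CC[n:2]1[n:3][n:4][c:5](C2CC2)[cH:6]1`, how high is the barrier, how long are the new bonds at the transition state, and where on the path does that transition state lie?

The forecaster could see the drawn structures, the list of bonds that change, the level of theory and the medium. It could see no energy, no length and no bond order from the calculation. What the drawings show is quickly told: partner A is `N#CC[N:2]=[N+:3]=[N-:4]`, which bears N2, N3 and N4, and partner B is `[CH:6]#[C:5]C1CC1`, which bears C5 and C6. The nitrogen N2 carries the cyanomethyl group, and N4 is the free end of the azide. The carbon C5 carries the cyclopropyl ring, and C6 carries a hydrogen. N2-C6 forms and N4-C5 forms, so a ring of five atoms closes, with the two substituents on ring atoms that are not neighbours.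

On the barrier, the forecaster reasoned that an alkyne without any special activation should react reluctantly. It reasoned that both partners would have to give up their linear shape on the way. The cyclopropyl group was expected to help hardly at all, and the cyanomethyl group was expected to change the azide only slightly. The forecaster assumed that the entropy of bringing the two molecules together would already be paid in the complex.

On the lengths, the forecaster mistook N4 for the more nucleophilic end, which in an azide is the substituted nitrogen, here N2. It reasoned that C5 should profit from the cyclopropyl group next to it. The forecaster concluded that N4-C5 would be the shorter of the two contacts at the transition state. The contact N2-C6 was expected to be the longer one, since the forecaster judged N2 to be the less accessible nitrogen.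

On the position, the forecaster pictured both new bonds as incomplete and the alkyne as only beginning to bend. It concluded that the transition state should lie in the middle of the path.

Now the calculation, beginning with the geometry. The saddle point is identified by a single imaginary frequency of 397i cm-1, and the path runs in one stage. For the bond at the substituted nitrogen, the optimised structure has N2-C6 at 2.21 Å at the transition state. On this length, the forecast of 2.30 Å for N2-C6 was 0.09 Å too long, which counts as a hit. The other contact, at the free end of the azide, appears as N4-C5 at 2.20 Å. The forecast of 2.15 Å for N4-C5 was 0.05 Å too short, which counts as a hit. Set side by side, N2-C6 at the transition state, 2.21 Å, and N4-C5, 2.20 Å, are about the same. For scale, the finished ring has N2-C6 at 1.36 Å at the product end of the path and N4-C5 at 1.37 Å.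

How far the bonds have come is a matter of bond orders, and here bond orders are Wiberg bond orders in the IAO basis and charges are IAO charges, at B3LYP-D3(BJ)/def2-SVP. The two new bonds show an N2-C6 bond order of 0.27 at the transition state and an N4-C5 bond order of 0.28. The multiple bonds of the partners still have an N3-N4 bond order of 2.15 and a C6-C5 bond order of 2.51. Counted as progress, the two forming bonds have made 22% of their change in bond order on average. As to where the saddle point lies, the blind forecast that the transition state would be central does not hold: this is an early transition state.

What remains is the energy. For everything that comes next, the level is ωB97M-V/def2-TZVP//B3LYP-D3(BJ)/def2-SVP in the gas phase and the energies are given in free energy (harmonic, 1 atm), unless something else is named; a barrier is counted from the complex of the two partners. The bending of the two partners can be priced separately from their attraction: the 18.3 kcal/mol of electronic energy to distort partner A, the 7.7 kcal/mol of electronic energy to distort partner B and the electronic interaction energy of -12.1 kcal/mol between them add up to the barrier of 13.9 kcal/mol in electronic energy above the separated molecules at B3LYP-D3(BJ)/def2-SVP in the gas phase. Between the two molecules, the electronic distortion energy of partner B at B3LYP-D3(BJ)/def2-SVP in the gas phase, 7.7 kcal/mol, is smaller than that of partner A, 18.3 kcal/mol. Across the whole step the calculation finds a reaction energy of -61.7 kcal/mol in free energy (harmonic, 1 atm) between the minima at the two ends of the path at ωB97M-V/def2-TZVP//B3LYP-D3(BJ)/def2-SVP in the gas phase. The climb that the question asks for comes out as a 25.3 kcal/mol barrier in free energy (harmonic, 1 atm) above the complex of the two partners at ωB97M-V/def2-TZVP//B3LYP-D3(BJ)/def2-SVP in the gas phase. Concerning that height, the blind forecast of 27.0 kcal/mol for the barrier in free energy (harmonic, 1 atm) above the complex of the two partners at ωB97M-V/def2-TZVP//B3LYP-D3(BJ)/def2-SVP in the gas phase was 1.7 kcal/mol too high, which counts as a hit.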